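Question: for the step `CO[c:3]1[cH:7][cH:9]o[cH:8]1.C/[N:1]=[CH:5]/c1ccncc1>>CO[C:3]1=[CH:7][C@@H:9]2O[C@H:8]1[N:1](C)[C@H:5]2c1ccncc1`, how high is the barrier at each level of theory, and how far does each single-point level shift it from the level of the optimised geometries?

Two bonds have to form, C9-C5 and C8-N1, and no bond breaks outright. C5-N1 drops to a single bond. In the five-membered ring, C9-C7 and C3-C8 each drop to a single bond, and C7-C3 rises to a double bond. C8 and C9 are the two ring carbons bonded to the ring oxygen, so that oxygen ends up as a bridge between them in the product. C3 carries the methoxy group, N1 the methyl group and C5 the pyridine ring, and each of these groups stays on its atom. The step drawn here, read from left to right, is a hetero-Diels-Alder reaction of a diene with a heterodienophile.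

At the saddle point the reacting atoms form a ring of six atoms, and the shape is exo. The saddle point and the minima on both sides were optimised at B3LYP-D3(BJ)/def2-SVP, and every other level is a single point on those geometries. The level is B3LYP-D3(BJ)/def2-SVP in the gas phase, the energies are given in electronic energy and a barrier is counted from the separated molecules, unless something else is named. How high does the saddle point stand at each level? And where does the product come out against the separated molecules?

The optimised structures themselves come with a 21.2 kcal/mol barrier at B3LYP-D3(BJ)/def2-SVP in the gas phase, in electronic energy, above the separated molecules. The single point that changes the basis set alone gives a 25.7 kcal/mol barrier at B3LYP-D3(BJ)/def2-TZVP//B3LYP-D3(BJ)/def2-SVP in the gas phase, in electronic energy, above the separated molecules. The one that keeps the basis set and changes the functional gives a 22.9 kcal/mol barrier at ωB97X-D/def2-SVP//B3LYP-D3(BJ)/def2-SVP in the gas phase, in electronic energy, above the separated molecules. The remaining single point, with both changed, brings a 22.3 kcal/mol barrier at M06-2X/6-311+G(d,p)//B3LYP-D3(BJ)/def2-SVP in the gas phase, in electronic energy, above the separated molecules.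

Now the product side, in the same order. The calculation places the optimised structures at a -3.8 kcal/mol reaction energy at B3LYP-D3(BJ)/def2-SVP in the gas phase, in electronic energy, between the separate, relaxed molecules of the two sides. Next comes a 1.5 kcal/mol reaction energy at B3LYP-D3(BJ)/def2-TZVP//B3LYP-D3(BJ)/def2-SVP in the gas phase, in electronic energy, between the separate, relaxed molecules of the two sides. The third entry is a -10.4 kcal/mol reaction energy at ωB97X-D/def2-SVP//B3LYP-D3(BJ)/def2-SVP in the gas phase, in electronic energy, between the separate, relaxed molecules of the two sides. The series closes with a -7.5 kcal/mol reaction energy at M06-2X/6-311+G(d,p)//B3LYP-D3(BJ)/def2-SVP in the gas phase, in electronic energy, between the separate, relaxed molecules of the two sides.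

What remains is the size of each shift in the barrier. With the basis set as the one difference, in electronic energy in the gas phase, the change from B3LYP-D3(BJ)/def2-SVP to B3LYP-D3(BJ)/def2-TZVP//B3LYP-D3(BJ)/def2-SVP raises the barrier, counted from the separated molecules, by 4.5 kcal/mol. With the functional as the one difference, in electronic energy in the gas phase, the change from B3LYP-D3(BJ)/def2-SVP to ωB97X-D/def2-SVP//B3LYP-D3(BJ)/def2-SVP raises the barrier, counted from the separated molecules, by 1.7 kcal/mol. With functional and basis set both different, in electronic energy in the gas phase, the change from B3LYP-D3(BJ)/def2-SVP to M06-2X/6-311+G(d,p)//B3LYP-D3(BJ)/def2-SVP raises the barrier, counted from the separated molecules, by 1.1 kcal/mol.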